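The starting molecule is `FC(F)(F)O[C:1]([CH2:2][O:8][CH:6]=[CH2:7])=[CH2:9]`. Its chain of reacting atoms runs C7, C6, O8, C2, C1, C9. C6 and C7 make up a vinyl group that hangs on the ether oxygen O8. On the other side of O8 stands the methylene carbon C2, and C2 is joined to C1, which is doubly bonded to the terminal methylene carbon C9. C1 also bears the one substituent of the chain, a trifluoromethoxy group. All other positions carry only hydrogen.

The product is `FC(F)(F)O[C:1](=[CH2:2])[CH2:9][CH2:7][CH:6]=[O:8]`. Comparing the two drawings gives the list of changes. C7-C9 forms. O8-C2 breaks. C6-O8 rises to a double bond, giving an aldehyde end, and C2-C1 rises to a double bond as well. C7-C6 drops to a single bond, and so does C1-C9. The trifluoromethoxy group stays on C1 throughout, so it ends on an alkene carbon just as it began on one. The six reacting atoms form a ring of six at the transition state, and the calculation finds it in the chair shape.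

Several things are open. Does the path run through one stage or through several? Where on it does the transition state lie? How long are C7-C9 and O8-C2 there, and how high is the barrier? Where do the atoms stand at the product end?

On the number of stages, the path has a single stage.

Reading the path calls for two conventions. For the energies, what follows is electronic energy at B3LYP-D3(BJ)/def2-SVP in the gas phase wherever nothing else is named, with each barrier counted from the minimum at the reactant end of the path. For the bonds, the bond orders are of Wiberg's kind, in the IAO basis.

Where does the top of the path stand? In the calculation, the transition state lies at 41% of the stretch of the path in which the bonds change, and judged by how far the bond changes have come, the transition state is central.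

What does the six-membered ring look like at that place? The two things to look at are the gap between the two terminal carbons C7 and C9 and the link between O8 and C2. There, 41% into the stretch of the path in which the bonds change, the electronic energy at B3LYP-D3(BJ)/def2-SVP in the gas phase stands at 26.7 kcal/mol above the minimum at the reactant end of the path; C7-C9 is 2.30 Å long (bond order 0.33), O8-C2 is 1.88 Å long (0.47).

How far along the path does each of these two bonds reach the midpoint of its change? For the bond to oxygen, O8-C2 reaches half of its change at 41% of the stretch of the path in which the bonds change. For the bond between the carbons, C7-C9 reaches half of its change at 53% of that stretch.

How high is the barrier? The path's own top corresponds to a 26.7 kcal/mol barrier in electronic energy above the minimum at the reactant end of the path at B3LYP-D3(BJ)/def2-SVP in the gas phase. A second energy on the same geometries yields a 31.5 kcal/mol barrier in electronic energy above the minimum at the reactant end of the path at ωB97M-V/def2-TZVP//B3LYP-D3(BJ)/def2-SVP in the gas phase.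

What remains is the product end of the path. The things to look at there are again the distance between C7 and C9, now the place of the new carbon-carbon link, and the separation of O8 from C2, where the ether link used to be, along with the energy of the molecule. At the close, 99% into the stretch of the path in which the bonds change, the electronic energy at B3LYP-D3(BJ)/def2-SVP in the gas phase stands at 6.1 kcal/mol below the minimum at the reactant end of the path; C7-C9 is 1.62 Å long (bond order 0.93), O8-C2 is 2.39 Å long (0.04).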